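What does this step do to its atoms, bond by bond?

Start from the groups on the reacting atoms, as drawn in the step: `[CH2:2]=[O+:9][O-:6].Fc1c(F)c(F)c([CH:3]=[CH2:8])c(F)c1F>>Fc1c(F)c(F)c([C@H:3]2[CH2:2][O:9][O:6][CH2:8]2)c(F)c1F`. The carbonyl oxide `[CH2:2]=[O+:9][O-:6]` is a chain of three heavy atoms. C2 is a methylene carbon with two hydrogens, double-bonded to the middle oxygen O9, which carries a formal positive charge, and O9 is singly bonded to the end oxygen O6, which carries a formal negative charge. The alkene `[CH2:8]=[CH:3]c1c(F)c(F)c(F)c(F)c1F` has two carbons in its double bond. C3 bears one hydrogen and the pentafluorophenyl group, a benzene ring with fluorine on each of its other five positions; C8 is a methylene end with two hydrogens. As drawn, from left to right, this step is a 1,3-dipolar cycloaddition of a carbonyl oxide to an alkene.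

The product `Fc1c(F)c(F)c([CH:3]2[CH2:2][O:9][O:6][CH2:8]2)c(F)c1F` is one neutral molecule with a five-membered ring of three carbons and two neighbouring oxygens, and the pentafluorophenyl group stands on that ring as a substituent. Two bonds form, and each joins one reactant to the other. C2-C3 is a new carbon-carbon bond, linking the methylene carbon of the carbonyl oxide to the alkene carbon that bears the pentafluorophenyl group. O6-C8 is a new carbon-oxygen bond, linking the end oxygen to the methylene end of the alkene. No drawn bond is gone altogether: C2-O9 drops to a single bond, and C3-C8 drops to a single bond. The formal charges on O9 and O6 are absent from the product. C3 now bears its hydrogen, the pentafluorophenyl group, C2 and C8, and it is drawn with a stereo mark but is not a stereocentre, since only the labels tell its two ring arms apart.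

Both levels are run on one set of geometries, from B3LYP-D3(BJ)/def2-SVP; the energies are electronic, in the gas phase; reaction energies are differences between the separate, relaxed molecules of the two sides. This step's reaction energy reads -64.0 kcal/mol at B3LYP-D3(BJ)/def2-SVP and -57.3 kcal/mol at B3LYP-D3(BJ)/def2-TZVP; the shift is +6.7 kcal/mol. For this class (241 counted steps), the shift has a median of +7.1 kcal/mol, eight of ten from +6.5 kcal/mol to +8.1 kcal/mol; among those counted, this step lies inside that span. As to a further step of the class, add 7.1 kcal/mol to the value at B3LYP-D3(BJ)/def2-SVP, and the result estimates its reaction energy at B3LYP-D3(BJ)/def2-TZVP, give or take 1.0 kcal/mol, that span's farthest reach from its median; such a margin covers the move from one level to the other and says nothing of the error left at the second. For this step the rule yields -64.0 kcal/mol plus 7.1 kcal/mol, that is -56.9 kcal/mol; the value computed at B3LYP-D3(BJ)/def2-TZVP is -57.3 kcal/mol; the difference, 0.4 kcal/mol, is inside the margin. With the geometries unchanged, a better level, ωB97M-V/def2-TZVP, gives this step a reaction energy of -68.5 kcal/mol.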